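What changes, bond by bond, when this open-chain molecule closes to a ring?

Let's begin with the drawing and take it slowly, one side at a time: `CC(=O)OC[C:1]([C-:9](C#N)[N+:5](C)=[CH2:2])=[O:6]>>CC(=O)OC[C:1]1=[C:9](C#N)[N:5](C)[CH2:2][O:6]1`.

The step drawn here, read from left to right, is a ring closure of an acyl azomethine ylide to a 4-oxazoline.

Look at the left side atom by atom. C9 bears the cyano group and a formal negative charge. N5 bears a methyl group and a formal positive charge, and a double bond joins it to C2, a methylene end with two hydrogens. C1 is a carbonyl carbon, double-bonded to O6, and it bears the acetoxymethyl group, so the acetate ester stands one methylene away from the reacting atoms. The molecule is neutral overall and has no ring.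

Now the right side. The product is a neutral molecule with no formal charges, built on a five-membered ring of three carbons, one nitrogen and one oxygen.

Between the two sides, exactly one new bond appears: C2-O6 forms, joining the methylene end to the carbonyl oxygen and closing the ring. No atom pair is parted completely. What is gone is the double bond of N5-C2, which drops to a single bond, and likewise the double bond of C1-O6, which drops to a single bond. C9-C1 rises to a double bond, and this one stands in the ring of the product.

A reaction energy here is the product side's energy less the reactant side's, taken between the reactant and the product, each at its lowest located minimum; throughout this class one molecule becomes another; the level is B3LYP-D3(BJ)/def2-SVP in the gas phase, for geometries and harmonic frequencies too. This step has an electronic reaction energy of -3.0 kcal/mol; with zero-point energy it stands at -2.0 kcal/mol: a correction of +1.0 kcal/mol. With the count of molecules unchanged no vibration is won from free motion or lost to it; each vibration holds zero-point energy even at absolute zero, and the correction comes from how stiff the vibrations are on either side. Across all classes, over 17,607 computed steps in which one molecule becomes another (none larger than 26 non-hydrogen atoms), the median of the corrections is 0.0 kcal/mol and four in five fall between -0.9 kcal/mol and +1.9 kcal/mol; where no class is known, the rule by the count of molecules adds nothing to the electronic reaction energy; keep a margin of 1.9 kcal/mol. In this one class 55 steps are counted: median correction +1.1 kcal/mol, four fifths of them between +0.9 kcal/mol and +1.3 kcal/mol; this step lies inside that range. To estimate the reaction energy with zero-point energy of a further step of this class, add 1.1 kcal/mol to its electronic reaction energy and allow a margin of 0.2 kcal/mol (how far that range reaches from its median: at least four in five of the counted steps stay within that margin); it is the correction's spread that the margin measures: how accurate the reaction energy is at this level is another matter. Worked on this step, the rule by the count of molecules keeps -3.0 kcal/mol; the calculation has -2.0 kcal/mol; the two lie 1.0 kcal/mol apart, inside the count's margin of 1.9 kcal/mol. Worked with the class's median, -3.0 kcal/mol plus 1.1 kcal/mol comes to -1.9 kcal/mol, which lies 0.1 kcal/mol from the computed -2.0 kcal/mol, inside the class's margin of 0.2 kcal/mol; the nearer estimate is the class's.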